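What can be trusted before any energy appears? Start with the drawing: `Cl[C:8]1=[CH:9]C[CH:6]=[CH:1]1.CC(=O)OC[CH:2]=[O:7]>>CC(=O)OC[C@@H:2]1[C@@H:9]2C[C@@H:6]([CH:1]=[C:8]2Cl)[O:7]1`. The chlorine stands on C8, and C8 is bonded directly to C9. C9 and C6 each carry one hydrogen and are linked through the ring methylene carbon. C1, next to C6, carries one hydrogen. On the other partner, C2 carries one hydrogen and the acetoxymethyl group, and O7 is joined to C2 alone.

The step drawn here, read from left to right, is a hetero-Diels-Alder reaction of a diene with a heterodienophile. The structures require two new bonds, C9-C2 and C6-O7. C2-O7 drops to a single bond. C9-C8 drops to a single bond, C1-C6 drops to a single bond, and C8-C1 rises to a double bond. At the saddle point the reacting atoms form a ring of six atoms, and its shape is exo.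

Where was that saddle point found? It was optimised, like the minima on both sides, at B3LYP-D3(BJ)/def2-SVP, and every other level is a single point on those geometries. That leaves two questions. How much does the barrier differ from level to level, and what is its value at each one? An energy needs its terms stated, so here they are. The setting, unless another is named: electronic energy, B3LYP-D3(BJ)/def2-SVP, the gas phase, with a barrier measured from the separated molecules.

A sceptic changes one thing at a time, and the basis set comes first. Going from B3LYP-D3(BJ)/def2-SVP to B3LYP-D3(BJ)/def2-TZVP//B3LYP-D3(BJ)/def2-SVP, in electronic energy in the gas phase, raises the barrier, counted from the separated molecules, by 3.6 kcal/mol. What happens when functional and basis set both change? Going from B3LYP-D3(BJ)/def2-SVP to M06-2X/def2-TZVP//B3LYP-D3(BJ)/def2-SVP, in electronic energy in the gas phase, raises the barrier, counted from the separated molecules, by 5.4 kcal/mol. The remaining level also differs in both respects. Going from B3LYP-D3(BJ)/def2-SVP to ωB97X-D/6-311+G(d,p)//B3LYP-D3(BJ)/def2-SVP, in electronic energy in the gas phase, raises the barrier, counted from the separated molecules, by 4.4 kcal/mol.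

Shifts are differences, and a reader also needs the values themselves. What are they? The barrier in electronic energy above the separated molecules in the gas phase, always with the saddle point and the minima on both sides as optimised at B3LYP-D3(BJ)/def2-SVP, comes to 14.0 kcal/mol at B3LYP-D3(BJ)/def2-SVP, 17.6 kcal/mol at B3LYP-D3(BJ)/def2-TZVP, 19.4 kcal/mol at M06-2X/def2-TZVP and 18.4 kcal/mol at ωB97X-D/6-311+G(d,p).

One quantity is still unchecked: the energy between the two sides of the step. What does each level assign to it? The calculation begins with a reaction energy of -12.6 kcal/mol between the separate, relaxed molecules of the two sides, in electronic energy at B3LYP-D3(BJ)/def2-SVP in the gas phase. The change of basis set brings a reaction energy of -6.3 kcal/mol between the separate, relaxed molecules of the two sides, in electronic energy at B3LYP-D3(BJ)/def2-TZVP//B3LYP-D3(BJ)/def2-SVP in the gas phase. Next comes a reaction energy of -13.0 kcal/mol between the separate, relaxed molecules of the two sides, in electronic energy at M06-2X/def2-TZVP//B3LYP-D3(BJ)/def2-SVP in the gas phase. The remaining level yields a reaction energy of -12.9 kcal/mol between the separate, relaxed molecules of the two sides, in electronic energy at ωB97X-D/6-311+G(d,p)//B3LYP-D3(BJ)/def2-SVP in the gas phase.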